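Start with what the drawing alone gives: the diene `[CH2:9]=[CH:4]/[CH:7]=[CH:6]/C(C)=O` carries an acetyl group on C6, and the diene `C=CC=C` carries hydrogen there. Both meet the imine `C/[N:2]=[CH:3]/C1CC1`, which has a methyl group on N2 and a cyclopropyl group on C3. The acetyl member is drawn as `CC(=O)/[CH:6]=[CH:7]/[CH:4]=[CH2:9].C/[N:2]=[CH:3]/C1CC1>>CC(=O)[C@@H:6]1[CH:7]=[CH:4][CH2:9][N:2](C)[C@@H:3]1C1CC1`. C6-C3 forms, C9-N2 forms, and a six-membered ring closes. C3-N2, C6-C7 and C4-C9 drop to single bonds, and C4-C7 rises to a double bond. The varied group sits directly on C6, an atom that gains a bond.

What should one group on that atom do? The forecaster reasoned that the imine nitrogen would be the nucleophilic end and the imine carbon the electrophilic one. It reasoned that the acetyl group on C6 would withdraw density along the chain and would leave the largest empty-orbital lobe at C9. The hydrogen member would lack such electronic help. The forecaster judged that the s-cis carbonyl arrangement would carry a small conformational penalty. The forecaster concluded that the acetyl member would have the lower barrier and that this penalty would trim the gap.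

What follows is electronic energy at ωB97M-V/def2-TZVP on geometries from B3LYP-D3(BJ)/def2-SVP in the gas phase, with each barrier counted from the separated molecules, wherever nothing else is named. Each member's transition state is the endo one; the exo paths are not compared here. The blind forecast that the acetyl member would have the lower barrier holds: the barrier in electronic energy above the separated molecules at ωB97M-V/def2-TZVP//B3LYP-D3(BJ)/def2-SVP in the gas phase for the hydrogen member, 28.2 kcal/mol, is higher than that for the acetyl member, 22.1 kcal/mol. As for the size of the gap, the blind forecast of 2.5 kcal/mol for the gap by which the acetyl member would lie below the other, both barriers taken in electronic energy above the separated molecules at ωB97M-V/def2-TZVP//B3LYP-D3(BJ)/def2-SVP in the gas phase, came out 3.6 kcal/mol too small. The barrier in electronic energy above the separated molecules at ωB97M-V/def2-TZVP//B3LYP-D3(BJ)/def2-SVP in the gas phase of the acetyl member lies 6.1 kcal/mol below that of the hydrogen member.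

What do the bonds look like at each transition state? The charges are IAO charges and the bond orders are of Wiberg's kind, in the IAO basis, at B3LYP-D3(BJ)/def2-SVP. The acetyl group stands on C6. The bond to ask about is C6-C3, and its partner is C9-N2. At the transition state of the acetyl member, C6-C3 is less advanced than C9-N2. How evenly do the two bonds change in each member? The synchronicity at the transition state of the acetyl member, 0.65, is smaller than that at the transition state of the hydrogen member, 0.88. How far have they come on average? The mean share of their change in bond order that the two forming bonds have made at the transition state of the hydrogen member, 41%, and that at the transition state of the acetyl member, 38%, are about the same. And where on the path does each member stand? The transition state of the hydrogen member is central, and the transition state of the acetyl member is early.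

What sits on the atoms that are bonding to each other? Take the atom that bears the change. The charge on C6 at the transition state of the hydrogen member, -0.32 e, is more negative than that at the transition state of the acetyl member, -0.25 e. Its partner is C3, where the acetyl member has C3 with a charge of 0.05 e at the transition state of the acetyl member and the hydrogen member has C3 with a charge of 0.03 e at the transition state of the hydrogen member. At the other terminus of the diene, the acetyl member shows C9 with a charge of -0.16 e at the transition state of the acetyl member and the hydrogen member shows C9 with a charge of -0.18 e at the transition state of the hydrogen member. The nitrogen it bonds to remains. The charge on N2 at the transition state of the acetyl member, -0.22 e, is more positive than that at the transition state of the hydrogen member, -0.25 e.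

Where does the step end? The reaction energy in electronic energy between the separate, relaxed molecules of the two sides at ωB97M-V/def2-TZVP//B3LYP-D3(BJ)/def2-SVP in the gas phase for the hydrogen member, -32.5 kcal/mol, is lower than that for the acetyl member, -28.4 kcal/mol. One check remains: does the order of the two barriers hang on the level of the energies? The barrier in electronic energy above the separated molecules at B3LYP-D3(BJ)/def2-SVP in the gas phase for the hydrogen member, 22.3 kcal/mol, is higher than that for the acetyl member, 15.9 kcal/mol.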